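`COC(=O)[CH:2]=[N+:9]=[N-:5].c1coc([C:4]#[CH:1])n1>>COC(=O)[C@H:2]1[N:9]=[N:5][CH:1]=[C:4]1c1ncco1`

`COC(=O)[CH:2]=[N+:9]=[N-:5].FC(F)[C:4]#[CH:1]>>COC(=O)[C@@H:2]1[N:9]=[N:5][CH:1]=[C:4]1C(F)F`

Read from left to right, both reactions drawn here are of one class: each is a 1,3-dipolar cycloaddition of a diazo compound to an alkyne.

The single change between the two structures is the group on C4: an oxazole ring in the oxazol-2-yl member, joined through its carbon between oxygen and nitrogen, and a carbon bearing two fluorines and one hydrogen in the difluoromethyl member. The rest of both drawings is the same. The diazo compound in both members is methyl diazoacetate: C2 carries one hydrogen and the methyl ester group and is bonded to N9, the central nitrogen with the formal positive charge, which is bonded in turn to N5, the terminal nitrogen with the formal negative charge. The partner in each member is a terminal alkyne, with C1 bearing hydrogen and C4 bearing the varied group. Two bonds form in both reactions, C2-C4 and N5-C1, and no bond breaks. C2-N9 drops to a single bond, and C4-C1, a triple bond in the alkyne, drops to a double bond. The varied group stands directly on C4, an atom that gains a bond. Each product is a ring of five atoms, running C2, N9, N5, C1, C4, with double bonds at N9-N5 and C4-C1; C2 holds its hydrogen and the ester group, and C4 holds the varied group.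

The energies at both levels rest on the geometries optimised at B3LYP-D3(BJ)/def2-SVP; the kind of energy and the medium stay the same throughout: electronic energy, in the gas phase; either member's barrier starts from the separated molecules; which barrier is the lower is said only for gaps over 1.0 kcal/mol.

The barriers at B3LYP/def2-SVP are 21.1 kcal/mol for the oxazol-2-yl member and 18.2 kcal/mol for the difluoromethyl member; the gap is 2.9 kcal/mol, and the lower barrier is the difluoromethyl member's.

At B3LYP-D3(BJ)/def2-SVP the calculation gives 13.4 kcal/mol for the oxazol-2-yl member and 11.6 kcal/mol for the difluoromethyl member: the two lie 1.8 kcal/mol apart, and the difluoromethyl member has the lower barrier.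

Set against B3LYP/def2-SVP, B3LYP-D3(BJ)/def2-SVP moves the oxazol-2-yl member's barrier by -7.7 kcal/mol and the difluoromethyl member's by -6.6 kcal/mol; the gap between the two, counted as the difluoromethyl member's barrier less the oxazol-2-yl member's, changes from -2.9 kcal/mol to -1.8 kcal/mol, by 1.1 kcal/mol.

Across 327 counted pairs of 313 reactions in this class, the median size of a barrier's move is 6.9 kcal/mol, that of a gap's move 0.7 kcal/mol; 1.8 kcal/mol or less is the move of eight gaps in ten; 238 of the pairs have a gap that is called at B3LYP/def2-SVP: at B3LYP-D3(BJ)/def2-SVP the order is kept in 184 of these, turned round in 11 and too close to call in 43; this pair is one of those counted.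

As for a further pair of this class, take the gap at B3LYP/def2-SVP as the estimate of the gap at B3LYP-D3(BJ)/def2-SVP, usually to within 1.8 kcal/mol; a single barrier is another matter: its median move, 6.9 kcal/mol, is at least twice the gap's, 0.7 kcal/mol; these numbers are on the change of level alone, not on how true either level is.

This pair's gap moves by 1.1 kcal/mol, within the allowance of 1.8 kcal/mol; the pair's order holds: the difluoromethyl member has the lower barrier at B3LYP/def2-SVP and at B3LYP-D3(BJ)/def2-SVP.

How often such an estimate holds was counted on some computed cases of the class; for further cases it may hold less often.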